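The groups at the reacting atoms can be read straight off the drawing: `C=CC[N+:1](=[CH2:2])[O-:6].COC(=O)[CH:7]=[CH2:4]>>C=CC[N:1]1[CH2:2][C@@H:7](C(=O)OC)[CH2:4][O:6]1`. As drawn, from left to right, this step is a 1,3-dipolar cycloaddition of a nitrone to an alkene. On the left, the nitrone carries an allyl group on N1, the nitrogen with the formal plus charge. N1 is double-bonded to C2, a methylene end, and singly bonded to O6, the oxygen with the formal minus charge. In the alkene, C7 and C4 are the two carbons of the double bond: C7 bears a methyl ester group and one hydrogen, and C4 is a methylene end. On the right stands one neutral molecule, a saturated five-membered ring that runs N1, C2, C7, C4, O6 and closes from O6 back onto N1. Two bonds are new on the product side. C2-C7 forms, joining the nitrone's carbon to the ester-bearing alkene carbon. O6-C4 forms, joining the nitrone's oxygen to the methylene end of the alkene. C2-N1 drops to a single bond, C7-C4 drops to a single bond, and both formal charges are gone. C7 is now a stereocentre, drawn as one of its two configurations. Reaction energies are differences between the separate, relaxed molecules of the two sides; the energies are electronic, in the gas phase; the two levels differ in how the energy is computed, not in the structures: the geometries are those of B3LYP-D3(BJ)/def2-SVP. The reaction energy of this step is -30.0 kcal/mol at B3LYP-D3(BJ)/def2-SVP, -23.3 kcal/mol at B3LYP-D3(BJ)/def2-TZVP, a shift of +6.7 kcal/mol. Over 482 counted steps of this class, shifts run from +6.2 kcal/mol to +8.4 kcal/mol in eight cases of ten, with a median of +7.3 kcal/mol; among those counted, this step lies inside that span. Given a further step of the class, its reaction energy at B3LYP-D3(BJ)/def2-SVP plus 7.3 kcal/mol stands for the one at B3LYP-D3(BJ)/def2-TZVP, with a margin of 1.1 kcal/mol, as far as that span reaches from the median; such a margin covers the move from one level to the other and says nothing of the error left at the second. For this step the rule yields -30.0 kcal/mol plus 7.3 kcal/mol, that is -22.7 kcal/mol, where B3LYP-D3(BJ)/def2-TZVP gives -23.3 kcal/mol, a gap of 0.6 kcal/mol, inside the margin. This step's reaction energy is better taken from ωB97M-V/def2-TZVP, which on the same geometries gives -33.8 kcal/mol.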